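In the step `C=[C:5]([NH2:1])[N:6](C)[C:9]#N>>C=[C:5]=[N:6]C.N#[C:9][NH2:1]`, C5 carries a methylene end and an amino group, and its neighbour N6 carries a methyl group and a cyano group. In this step a carbon-nitrogen bond forms, two carbon-nitrogen bonds break and a carbon-nitrogen single bond becomes a double bond; the steps of its class, steps that start from one molecule, taken from a public data set and computed anew, all share this pattern of bonds between the same elements. The class takes in which changing bonds share an atom and leaves out all else in a structure; in size the members go up to 10 non-hydrogen atoms. The reactant `C=[C:5]([NH2:1])[N:6](C)[C:9]#N` is an alkene whose substituted carbon C5 bears two nitrogen atoms: N1, the nitrogen of the primary amino group, and N6, a tertiary nitrogen. C9 is the carbon of the cyano group, joined to N6 by a single bond and to its terminal nitrogen by a triple bond. The chain N1, C5, N6, C9 links the two atoms of the new bond. N1-C9 forms and joins the amino nitrogen to the cyano carbon. N6-C9 breaks, which takes the cyano group off N6, and C5-N1 breaks, which takes the amino group off C5. N6-C5 rises to a double bond. At the saddle point the reacting atoms form a ring of four atoms. One molecule gives two: `C=[C:5]=[N:6]C` is a ketenimine, in which C5 stands doubly bonded to both the methylene carbon and N6, and `N#[C:9][NH2:1]` is cyanamide, in which C9 bears the amino group. Electronic energies in the gas phase, barriers from the minimum at the reactant end of the path; both levels on geometries from B3LYP-D3(BJ)/def2-SVP. This step's barrier is 68.7 kcal/mol at B3LYP-D3(BJ)/def2-SVP and 67.9 kcal/mol at ωB97M-V/def2-TZVP: it moves by -0.8 kcal/mol. In its class, 162 steps computed alike, the same change comes to +0.1 kcal/mol in the median and to between -2.4 kcal/mol and +4.5 kcal/mol in eight of ten: this step lies inside that span. A small median move, +0.1 kcal/mol: the allowance is what to mind; what carries over to a next step computed alike is the barrier at B3LYP-D3(BJ)/def2-SVP plus the class's median, with an allowance of 4.4 kcal/mol, as an estimate of the barrier at ωB97M-V/def2-TZVP: the sum lay that near in eight of ten or more of the steps counted. If nothing is added, this step's barrier at B3LYP-D3(BJ)/def2-SVP is 0.8 kcal/mol off the one at ωB97M-V/def2-TZVP; with the median added the sum reads 68.8 kcal/mol and misses by 0.9 kcal/mol: within the allowance; for this one step adding the median widens the miss. This step is itself among the 162 steps counted.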